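In `[CH2:9]=[O+:3][O-:1].CC(=O)O[CH:4]=[C:6](C)C>>CC(=O)O[C@@H:4]1[CH2:9][O:3][O:1][C:6]1(C)C`, the groups at the reacting atoms can be read straight from the drawing: C4 of the alkene carries an acetoxy group and one hydrogen, C6 carries two methyl groups, and C9 of the dipole is a methylene end with two hydrogens. The step drawn here, read from left to right, is a 1,3-dipolar cycloaddition of a carbonyl oxide to an alkene. The left side holds two molecules. The dipole `[CH2:9]=[O+:3][O-:1]` is a chain of three atoms, C9, O3 and O1, with C9 doubly bonded to O3, a formal positive charge on O3 and a formal negative charge on O1. The alkene `CC(=O)O[CH:4]=[C:6](C)C` is an acetate ester whose single-bonded oxygen is attached to C4. The right side holds one molecule, `CC(=O)O[C@@H:4]1[CH2:9][O:3][O:1][C:6]1(C)C`, a cyclic peroxide with a five-membered ring and no formal charges. Two new bonds stand in it: C9-C4 forms between the methylene end and the acetoxy-bearing carbon, and O1-C6 forms between the terminal oxygen and the dimethyl-bearing carbon. C9-O3 drops to a single bond, and C4-C6 drops to a single bond. No pair of atoms bonded on the left is separated on the right. C4 is drawn with a defined configuration in the product. A reaction energy is the difference between the separate, relaxed molecules of the two sides; the geometries come from B3LYP-D3(BJ)/def2-SVP and stay the same at both levels; electronic energies in the gas phase are used throughout. From B3LYP-D3(BJ)/def2-SVP to ωB97M-V/def2-TZVP this step's reaction energy goes from -69.1 kcal/mol to -74.0 kcal/mol, a shift of -4.9 kcal/mol. In this class, with 241 steps counted, the shift has its median at -4.2 kcal/mol; -5.1 kcal/mol to -3.0 kcal/mol holds eight of ten; this step, one of those counted, lies inside that span. For a further step of this class, the reaction energy at ωB97M-V/def2-TZVP is estimated as the one at B3LYP-D3(BJ)/def2-SVP less 4.2 kcal/mol, usually to within 1.2 kcal/mol, as far as that span reaches from the median; it is the shift's spread that the margin measures: how near either level comes to the true value is another matter. For this step the rule yields -69.1 kcal/mol less 4.2 kcal/mol, that is -73.3 kcal/mol, against -74.0 kcal/mol at ωB97M-V/def2-TZVP; the difference, 0.7 kcal/mol, is inside the margin.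

How often such an estimate holds was counted on some computed cases of the class; for further cases it may hold less often.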